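Start with what stands on the page: `CCC[C:9]1=[C:6](C(F)(F)F)[CH2:2][N:5]=[N:3][CH2:1]1>>CCC[C:9]([C:6](C(F)(F)F)=[CH2:2])=[CH2:1].[N:5]#[N:3]`. The ring as drawn has six members. C9 carries the propyl group and C6 the trifluoromethyl group, and these two carbons share the ring's carbon-carbon double bond. Next to them stand two plain methylene carbons, C1 beside C9 and C2 beside C6. Neither substituent sits on an atom bonded to nitrogen. N3 is bonded to C1, N5 is bonded to C2, and N3 and N5 share a double bond.

As drawn, from left to right, this step is a retro-Diels-Alder loss of dinitrogen from a 3,6-dihydropyridazine to a diene.

Which bonds have to change? C2-N5 and C1-N3 break. C2-C6 and C9-C1 rise to double bonds, C6-C9 drops to a single bond, and N3-N5 becomes the triple bond of dinitrogen. Read from left to right, the ring gives a chain of four carbons, C1, C9, C6 and C2, and one molecule of dinitrogen leaves. What the page does not give is any energy, any length or any timing. Nothing drawn says whether the two bonds to nitrogen go at once or in turn.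

What can be argued from the drawing alone? A forecaster reasoned from these structures that the trifluoromethyl group should pull electron density away from C6 and the C6-C2 region. The forecaster expected C2-N5, beside that carbon, to lengthen ahead of C1-N3. The forecaster judged the difference between the propyl and trifluoromethyl groups moderate. It expected a single transition state in one stage, with no intermediate. The forecaster reasoned that the step should be strongly exothermic and that the nitrogen-nitrogen unit should need little reorganisation. It concluded that the transition state should come early and that the barrier should be low.

Those are arguments, and none of them carries a number of its own. So what has to be known? How high is the barrier? Where on the path does the transition state lie? Is there one stage or more than one? Does either carbon-nitrogen bond go ahead of the other?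

The terms have to be fixed before any answer. The level is B3LYP-D3(BJ)/def2-SVP in the gas phase and the energies are given in electronic energy, unless something else is named; a barrier is counted from the minimum at the reactant end of the path. The charges are IAO charges and the bond orders are of Wiberg's kind, in the IAO basis.

The place to look is the pair of carbon-nitrogen bonds: at 25% of the stretch of the path in which the bonds change the electronic energy at B3LYP-D3(BJ)/def2-SVP in the gas phase is 10.2 kcal/mol above the minimum at the reactant end of the path, with C2-N5 at 1.75 Å (bond order 0.66), C1-N3 at 1.84 Å (0.61).

Is this point the top of the climb, or does the energy go on past it? The transition state comes at 29% of the stretch of the path in which the bonds change. How high is that top? The calculation finds a barrier in electronic energy above the minimum at the reactant end of the path at B3LYP-D3(BJ)/def2-SVP in the gas phase that comes to 10.5 kcal/mol. Beside it stands a barrier in electronic energy above the minimum at the reactant end of the path at ωB97M-V/def2-TZVP//B3LYP-D3(BJ)/def2-SVP in the gas phase that comes to 13.4 kcal/mol.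

Now the arguments can be put to the test, one at a time. The blind forecast of 24.0 kcal/mol for the barrier in electronic energy above the minimum at the reactant end of the path at B3LYP-D3(BJ)/def2-SVP in the gas phase came out 13.5 kcal/mol too high. On the place of the saddle point, the blind forecast that the transition state would be early holds: judged by how far the bond changes have come, the transition state is early. For the shape of the profile, the answer is short: the forecast that the path would run in one stage holds: the path has a single stage.

That leaves the question the drawing could not touch. Do the two carbon-nitrogen bonds change one after the other? C2-N5 reaches half of its change at 37% of the stretch of the path in which the bonds change; C1-N3 reaches half of its change at 34% of that stretch. As to the sequence, the blind forecast that C2-N5 would change before C1-N3 along the path has the numbers leaning against it: they put C1-N3 ahead, both here and in the lengths just before the transition state, though not by enough on every measure for a firm call.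

One more check remains on the far side of the transition state. How much is left of the bonds that tied the nitrogen atoms to the ring? The same pair of bonds is the thing to inspect again: at 96% of the stretch of the path in which the bonds change the electronic energy at B3LYP-D3(BJ)/def2-SVP in the gas phase is 18.4 kcal/mol below the minimum at the reactant end of the path, with C2-N5 at 2.49 Å (bond order 0.06), C1-N3 at 2.51 Å (0.06).

At 96% of that stretch the path is not yet at its end: the energy there lies 12.5 kcal/mol above the minimum at the product end of the path. The step as a whole has a reaction energy of -30.9 kcal/mol in electronic energy between the minima at the two ends of the path at B3LYP-D3(BJ)/def2-SVP in the gas phase. B3LYP-D3(BJ)/def2-SVP puts this step's reaction energy too high: on the same geometries ωB97M-V/def2-TZVP gives -36.0 kcal/mol.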